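How high a barrier stands between a methyl radical and one ring carbon of the substrate? Begin with the reaction as drawn: `c1(cc2oc(ccc2[cH:9][c:6]1O[C@@H]1[C@H]([C@H](O)[C@H](O)[C@@H](CO)O1)O)=O)OCc1ccccc1.[CH3:2]>>O[C@H]1[C@H](O)[C@H](O)[C@@H](CO)O[C@@H]1O[C:6]1C(OCc2ccccc2)=Cc2c(ccc(o2)=O)[C@@H:9]1[CH3:2]`. The change drawn is an attack of a small carbon radical at a ring carbon of a six-membered aromatic ring.

Now read the labels, as you would at the board. C2 is the carbon of the methyl radical, and C9 is the ring carbon under attack. What forms? One bond, C9-C2. What breaks, as drawn? Nothing. What sits around C9? It carries one hydrogen, and it keeps that hydrogen in the product. Its neighbour C6 bears the oxygen that links the ring to the sugar, and the next carbon along carries the benzyloxy group. In the product, C9-C6 falls to a single bond and C6 is drawn as a radical carbon.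

That leaves you with some questions. How close are C9 and C2 at the saddle point? What has happened to the ring bond there? And what does the step cost?

Take the new bond. The transition state has C9-C2 at 2.20 Å in the transition structure, and you can set that against C9-C2 measuring 1.54 Å at the product end of the path.

And the ring bond? Compare C9-C6 measuring 1.37 Å at the path's start with C9-C6 at 1.40 Å at the saddle point, and then C9-C6 measuring 1.49 Å at the path's product end.

Now for the energies, where you need the ground rules: gas-phase electronic energy is meant, counted from the separated molecules. The source of energies and structures is a neural network potential named OrbMol v2.

So how high is it? The addition of the methyl radical to C9 has a barrier that comes to 6.4 kcal/mol. The path began from a single initial conformer.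

And the balance of the two sides? The calculation puts the step at a reaction energy that comes to -20.6 kcal/mol between the isolated, relaxed molecules of the two sides. The potential imitates ωB97M-V in def2-TZVPD. A correction fitted to DFT on related steps raised the energy of the separated reactants by four tenths of a kcal/mol.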